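`C[C:7]#[N+:2][CH2-:5].COC(=O)C[C:3](C)=[CH2:6]`

The question is what exchanging the group on C3 of the alkene does to the barrier and to the transition state of this ring closure. Both reactions share one partner, `C[C:7]#[N+:2][CH2-:5]`, in which C7 is triply bonded to N2 and C5 is a terminal methylene carbon bound to N2. Both also make the same connections: C7 joins C3 and C5 joins C6, as drawn for the (methoxycarbonyl)methyl member in `C[C:7]#[N+:2][CH2-:5].COC(=O)C[C:3](C)=[CH2:6]>>COC(=O)C[C@@:3]1(C)[C:7](C)=[N:2][CH2:5][CH2:6]1`. The alkene keeps its methyl group on C3 and its methylene end C6 in both. Each product contains a five-membered ring with one nitrogen atom and a carbon-nitrogen double bond.

The one change is the remaining group on C3. In `COC(=O)C[C:3](C)=[CH2:6]` C3 bears the (methoxycarbonyl)methyl group, which reaches it through a methylene carbon; in `C[C:3](Oc1ccccc1)=[CH2:6]` C3 bears the phenoxy group, attached through its oxygen. The varied group thus sits directly on an atom that gains a bond, and C6, the other alkene carbon, is the neighbour of that atom. Two things are open. How high is the barrier with each group, and what do the transition states look like at the two reacting ends?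

The barrier comes first. Unless something else is named, barriers are counted from the separated molecules and given in electronic energy, in the gas phase, at ωB97M-V/def2-TZVP//B3LYP-D3(BJ)/def2-SVP. In the calculation, from the (methoxycarbonyl)methyl member to the phenoxy member the barrier in electronic energy above the separated molecules at ωB97M-V/def2-TZVP//B3LYP-D3(BJ)/def2-SVP in the gas phase goes up by 4.2 kcal/mol, from 5.8 kcal/mol to 10.0 kcal/mol.

Now the transition states, one bond at a time. The bond orders are of Wiberg's kind, in the IAO basis and the charges are IAO charges, at B3LYP-D3(BJ)/def2-SVP. The group stands on C3. The bond to ask about next is C7-C3, the one that reaches the changed carbon. How long is it in each member? In the optimised structures, C7-C3 at the transition state of the (methoxycarbonyl)methyl member, 2.42 Å, is longer than that bond at the transition state of the phenoxy member, 2.33 Å. The other new bond, C5-C6, joins the two methylene ends. How long is that one? Here C5-C6 at the transition state of the (methoxycarbonyl)methyl member, 2.50 Å, is shorter than that bond at the transition state of the phenoxy member, 2.56 Å. Within each member the two distances can be set against each other: C5-C6 at the transition state of the (methoxycarbonyl)methyl member, 2.50 Å, is longer than C7-C3, 2.42 Å, and C5-C6 at the transition state of the phenoxy member, 2.56 Å, is longer than C7-C3, 2.33 Å.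

How far has each bond come? C5-C6 and C7-C3 are about equally far along at the transition state of the (methoxycarbonyl)methyl member, and C7-C3 and C5-C6 are about equally far along at the transition state of the phenoxy member. As for the position on the path, the transition state is early in both members.

What charge sits on the two alkene carbons? On the substituted carbon, the charge on C3 at the transition state of the (methoxycarbonyl)methyl member, 0.01 e, is more negative than that at the transition state of the phenoxy member, 0.18 e. On the methylene end, the charge on C6 at the transition state of the (methoxycarbonyl)methyl member, -0.34 e, is more positive than that at the transition state of the phenoxy member, -0.37 e. At the two reacting carbons of the shared partner, the two members are about the same in the charge on C7 and the charge on C5, all at the transition state.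

Where does the step end? The reaction energy in electronic energy between the separate, relaxed molecules of the two sides at ωB97M-V/def2-TZVP//B3LYP-D3(BJ)/def2-SVP in the gas phase for the (methoxycarbonyl)methyl member, -77.1 kcal/mol, is lower than that for the phenoxy member, -74.8 kcal/mol. A second pair of barriers stands beside these: the barrier in electronic energy above the separated molecules at B3LYP-D3(BJ)/def2-SVP in the gas phase for the phenoxy member, 6.5 kcal/mol, is higher than that for the (methoxycarbonyl)methyl member, 2.0 kcal/mol.

Does the C7-C3 distance at the transition state go along with the barrier here?

In this pair the lower barrier in electronic energy above the separated molecules at ωB97M-V/def2-TZVP//B3LYP-D3(BJ)/def2-SVP in the gas phase goes with the longer C7-C3 distance at the transition state.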